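`[H]/[N:4]=[CH:1]/[C:2](C)=[NH+:5]\[CH2-:9].O[CH3:8]>>C/[C:2](=[CH:1]/[NH2:4])[NH:5][CH2:9][CH2:8]O` Of the bonds that form or break, is it the bond between carbon and hydrogen in the methyl group of methanol that has come furthest at the transition state? As drawn, one partner is a chain with a terminal imine, a methyl-bearing iminium carbon and a formally anionic methylene on the positive nitrogen, and the other is methanol. C8-C9 forms, N4-H8 forms and C8-H8 breaks, giving an enamine with a hydroxyethyl arm on nitrogen. In the calculation, where the path begins, the two partners lie side by side in one complex.

In the order reactant end of the path, transition state, product end, the bonds that change, besides C2-N5, which goes from double to single as drawn, have these Wiberg orders (IAO basis, at B3LYP-D3(BJ)/def2-SVP): C8-C9 0.00, 0.26, 0.98; N4-H8 0.00, 0.37, 0.92; C8-H8 0.95, 0.50, 0.00; C9-N5 1.51, 1.44, 1.00; N4-C1 1.67, 1.36, 1.04; C2-C1 1.28, 1.53, 1.70. C8 is the methanol carbon, H8 the hydrogen it gives up to the imine nitrogen, and C9 the terminal methylene of the chain; of the bonds that form or break, C8-H8, which breaks, has come furthest at the transition state, 47% of its change in bond order, and C8-C9, which forms, least, 27%.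

The IAO charges on the named atoms, at B3LYP-D3(BJ)/def2-SVP, in e, again at the reactant end of the path, the transition state and the product end: C9 -0.24, -0.12, -0.14; C8 -0.16, -0.20, -0.02; H8 0.10, 0.19, 0.24; N4 -0.51, -0.54, -0.50; C1 0.02, -0.03, -0.18; C2 -0.05, -0.06, 0.11; N5 -0.08, -0.18, -0.33. C9 is drawn with the formal negative charge and sits next to the positive nitrogen N5; on the way to the transition state C9 has become more positive by 0.12 e: the largest such shift among the named atoms. Most of the shift in charge on the named atoms comes after the transition state. For the chain on one side and methanol on the other, neither partner's net charge reaches 0.05 e at the transition state. Reactant end of the path, transition state, product end: in that order, the sum of the Wiberg orders of the changing bonds that end at one atom: C9 (C8-C9 and C9-N5): 1.51, 1.70, 1.98, the transition state's neither the lowest nor the highest of the three by as much as 0.10. For this insertion into the methyl group of methanol, the computed path has a barrier in electronic energy above the separated molecules at ωB97M-V/def2-TZVP//B3LYP-D3(BJ)/def2-SVP in the gas phase that comes to 33.5 kcal/mol.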